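`CC(C)(C)C[C@@:3]1([N:4](C)C)[N:9]=[N:7]1`

As drawn, the carbon C3 carries two groups outside its ring: a dimethylamino group, attached through N4, and a methylene group that leads on to a tert-butyl group. The step reads `CC(C)(C)C[C@@:3]1([N:4](C)C)[N:9]=[N:7]1>>CC(C)(C)C[C:3][N:4](C)C.[N:9]#[N:7]`. The step drawn here, read from left to right, is a loss of dinitrogen from a diazirine to a carbene. The reactant, `C[N:4](C)[C:3]1(CC(C)(C)C)[N:9]=[N:7]1`, is a single neutral molecule built around a three-membered ring of C3, N7 and N9. C3 is the one carbon of that ring and holds four bonds: to N7, to N9, to N4 and to the methylene carbon, with no hydrogen on it. N7 and N9 are joined to each other by the double bond of the ring and bear no substituent beyond C3. N4 carries two methyl groups besides its bond to C3, and the quaternary carbon next to the methylene carries three. Neither side of the equation shows a formal charge. Two bonds break in the step, C3-N9 and C3-N7, and both ring nitrogens leave C3; no bond between a new pair of atoms is drawn. N9-N7 is drawn as a double bond on the left and as a triple bond on the right, in `N#N`, which holds no other atom. The other product, `C[N:4](C)[C:3]CC(C)(C)C`, has no ring, and its C3 now bears two neighbours, N4 and the methylene carbon. Barriers from the reactant at its lowest located minimum, in electronic energy, in the gas phase, on geometries optimised at B3LYP-D3(BJ)/def2-SVP. At B3LYP-D3(BJ)/def2-SVP this step's barrier is 16.1 kcal/mol, at ωB97M-V/def2-TZVP 18.7 kcal/mol: a move by +2.6 kcal/mol. Its class, 53 steps computed alike, has a median of +1.5 kcal/mol for that change, with eight of ten from -0.2 kcal/mol to +2.6 kcal/mol: this step lies at the upper edge of that span. Add the class's median to a barrier at B3LYP-D3(BJ)/def2-SVP: in eight of ten or more of these steps the sum lay within 1.7 kcal/mol of the barrier at ωB97M-V/def2-TZVP; on a next step of the class allow for as much. For this step the sum is 17.6 kcal/mol and the barrier at ωB97M-V/def2-TZVP 18.7 kcal/mol: 1.1 kcal/mol apart, within the allowance; with nothing added the two barriers lie 2.6 kcal/mol apart; this step is one of the 53 steps counted.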